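Start with the groups on the reacting atoms in `C[CH:9]=[O:1].C[O:6][C:3]#N>>C[O:6][CH:9](C)[O:1][C:3]#N`: C9 carries a methyl group and a hydrogen and is double-bonded to O1, O6 carries a methyl group, and C3 is the carbon of a cyano group. The steps classed with this one are steps that start from two molecules, taken from a public data set and computed anew; they share one pattern of bonds with it: two carbon-oxygen bonds form, a carbon-oxygen bond breaks and a carbon-oxygen double bond becomes a single bond. In the steps of one class the same bonds change and the same ones share an atom; the members have at most 10 non-hydrogen atoms. What are you looking at here? One molecule is acetaldehyde, `C[CH:9]=[O:1]`, and its carbonyl group is the double bond between C9 and O1. The other is methyl cyanate, `C[O:6][C:3]#N`, in which O6 stands between the methyl group and C3. Now take a pencil and trace the labels with me. Which bonds change? C9-O6 forms, and this joins the oxygen of the cyanate to the carbonyl carbon. O1-C3 forms, and this joins the carbonyl oxygen to the cyano carbon. O6-C3 breaks. C9-O1 drops to a single bond. Which atoms take part? You have C9, O1, C3 and O6, and at the saddle point these reacting atoms form a ring of four atoms. And what is new in the product, `C[O:6][CH:9](C)[O:1][C:3]#N`? C9 now bears two single-bonded oxygens, O1 and O6, along with its methyl group and hydrogen, while O1 now bears the cyano group. Gas phase, electronic energies, barriers from the separated molecules; the geometries come from B3LYP-D3(BJ)/def2-SVP. Between M06-2X/def2-TZVP and ωB97M-V/def2-TZVP this step's barrier moves by -0.8 kcal/mol: from 50.9 kcal/mol to 50.1 kcal/mol. Its class, 102 steps computed alike, has a median of -2.1 kcal/mol for that change, with eight of ten from -3.4 kcal/mol to -1.1 kcal/mol: this step lies over the upper end of that span. For a next step of this class computed alike, add the class's median to its barrier at M06-2X/def2-TZVP and allow 1.3 kcal/mol either way for the barrier at ωB97M-V/def2-TZVP: it held in eight of ten or more of these steps. Taken as it is, this step's barrier at M06-2X/def2-TZVP misses the one at ωB97M-V/def2-TZVP by 0.8 kcal/mol; the class's median added gives a sum of 48.8 kcal/mol, 1.3 kcal/mol away: within the allowance; here the barrier at M06-2X/def2-TZVP taken as it is lies nearer than the sum; the allowance is the greater distance from the median to an end of the span, so a step past the end nearer the median may still lie within it. The 102 steps counted include this step.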